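In `C[OH:6].[H]/N=[C:8](\C)[CH:2]=C>>[H]/N=[C:8](\C)[O:6]C.C=[CH2:2]`, H6-C2 and O6-C8 form, while O6-H6 and C8-C2 break. The steps of one class all share one pattern of changing bonds between the same elements; in this step a carbon-hydrogen bond forms, a carbon-oxygen bond forms, a carbon-carbon bond breaks and a hydrogen-oxygen bond breaks; the members are steps that start from two molecules, taken from a public data set and computed anew. The class takes in which changing bonds share an atom and leaves out all else in a structure; in size the members go up to 10 non-hydrogen atoms. One molecule is methanol, `C[OH:6]`: its O6 carries a methyl group and H6, and these two substituents are all that O6 bears. The other molecule, `[H]/N=[C:8](\C)[CH:2]=C`, is an imine that carries a vinyl group. Its C8 is the imine carbon, double-bonded to a nitrogen that bears one hydrogen and single-bonded to a methyl group and to C2. C2 is the inner carbon of the vinyl group: it bears one hydrogen and is double-bonded to an unlabelled methylene end. Both molecules are drawn neutral, with no formal charge on any atom. At the saddle point the reacting atoms H6, O6, C8 and C2 form a ring of four atoms. In the product `[H]/N=[C:8](\C)[O:6]C`, a methyl imidate, C8 now bears the methoxy group through O6 where the vinyl group stood. In the other product, ethylene, `C=[CH2:2]`, C2 now bears the former H6 beside its own hydrogen. B3LYP-D3(BJ)/def2-SVP for energies, geometries and harmonic frequencies alike, ideal gases at 298.15 K and 1 atm each; in this class two molecules meet at the saddle point, and barriers count from the separated molecules. To reach a free energy of activation the electronic barrier is corrected for zero-point energy, for thermal enthalpy and, through minus the temperature times its change, for entropy. For this step the calculation gives 72.3 kcal/mol in electronic energy and 80.4 kcal/mol in free energy: its correction is +8.1 kcal/mol. By itself the entropy term is +12.0 kcal/mol: two molecules that moved freely are one unit at the saddle point, and that motion is now vibration. 66 steps of the class are counted: their median correction is +7.8 kcal/mol, and four of five run from +6.5 kcal/mol to +9.8 kcal/mol; this step's correction lies inside that range. A margin of 2.0 kcal/mol around the electronic barrier plus 7.8 kcal/mol took in at least four in five of these steps: keep it for a further step. The rule's answer for this step is 80.1 kcal/mol, the calculated barrier 80.4 kcal/mol; they part by 0.3 kcal/mol: inside the margin. On the same geometries the more reliable ωB97M-V/def2-TZVP gives this step an electronic barrier of 80.7 kcal/mol.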